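`C/[N+:9]([O-:8])=[CH:2]/c1cccc(Cl)c1.C[C:3]#[CH:6]>>C[N:9]1[O:8][C:3](C)=[CH:6][C@H:2]1c1cccc(Cl)c1`

`C/[N+:9]([O-:8])=[CH:2]/C1CC1.C[C:3]#[CH:6]>>C[N:9]1[O:8][C:3](C)=[CH:6][C@H:2]1C1CC1`

Each of the two reactions drawn here, read from left to right, is a 1,3-dipolar cycloaddition of a nitrone to an alkyne.

The single change between the two structures is the group on C2: the 3-chlorophenyl member carries a benzene ring with chlorine meta to the point of attachment, and the cyclopropyl member carries a three-membered carbon ring. C2 is itself a reacting atom, and a new bond forms on it. Everything else is the same in both members. In each nitrone, C2 also bears one hydrogen and is double-bonded to N9. N9 carries a methyl group, O8 and the formal positive charge, while O8 carries the formal negative charge. The partner in both reactions is propyne, with a triple bond C6-C3, a hydrogen on C6 and a methyl group on C3. Two bonds form in each reaction: C2-C6 and O8-C3. None breaks as drawn: C2-N9 drops to a single bond, and C6-C3 drops to a double bond. Each product is a neutral five-membered ring of N9, O8, C3, C6 and C2, with its double bond between C3 and C6. Methyl groups remain on N9 and C3, and C2, now a stereocentre, holds the 3-chlorophenyl or the cyclopropyl group.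

One set of geometries, from B3LYP-D3(BJ)/def2-SVP, serves both kinds of energy, and the harmonic frequencies come from there too; either member's barrier starts from the separated molecules; all barriers here come from one level, B3LYP-D3(BJ)/def2-SVP, in the gas phase; a gap is called only where it is larger than 1.0 kcal/mol; 298.15 K and 1 atm, ideal gas, are the conditions of the free energies; from two separated molecules a barrier in free energy also counts the free motion that is lost when the two move as one at the saddle point, which the electronic energy leaves out.

In electronic energy, the 3-chlorophenyl member has a barrier of 11.7 kcal/mol and the cyclopropyl member one of 9.5 kcal/mol: the cyclopropyl member has the lower one, by 2.2 kcal/mol.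

For the 3-chlorophenyl member the barrier in free energy is 24.2 kcal/mol, for the cyclopropyl member it is 22.5 kcal/mol: the cyclopropyl member has the lower one, by 1.7 kcal/mol.

From electronic energy to free energy the 3-chlorophenyl member's barrier moves by +12.5 kcal/mol and the cyclopropyl member's by +13.0 kcal/mol; taken as the cyclopropyl member's barrier less the 3-chlorophenyl member's, the gap is -2.2 kcal/mol in electronic energy and -1.7 kcal/mol in free energy, a move of 0.5 kcal/mol.

Across 264 counted pairs of 272 reactions in this class, by size, the median move is 13.4 kcal/mol for a barrier and 0.5 kcal/mol for a gap, and eight gaps of ten move by 0.9 kcal/mol or less; of the 181 pairs whose gap is called in electronic energy, the order is kept in free energy by 162, turned round by none and too close to call for 19; this pair is among those counted.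

When a further pair of the class is taken up, the gap in free energy is usually found within 0.9 kcal/mol of the gap in electronic energy; against a gap's 0.5 kcal/mol, a barrier's own median move is 13.4 kcal/mol: twice as much or more; these numbers leave aside how near the harmonic treatment comes to the truth.

With 0.5 kcal/mol, the move of this pair's gap lies within the 0.9 kcal/mol that eight of ten keep; the pair's order holds: the cyclopropyl member has the lower barrier in electronic energy and in free energy.

How often such an estimate holds was counted on some computed cases of the class; for further cases it may hold less often.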